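`O=C1CN(C(=O)CSc2n[n:5][c:2](-[c:7]3[cH:1]ccc[c:4]3[Cl:6])[n:9]2[CH3:3])c2ccc(C(F)(F)F)cc2N1`

A chlorophenyl ring and a triazole ring sit at the ends of the moving part, the bond C7-C2.

`O=C1CN(C(=O)CSc2n[n:5][c:2](-[c:7]3[cH:1]ccc[c:4]3[Cl:6])[n:9]2[CH3:3])c2ccc(C(F)(F)F)cc2N1`

The step is a turn about the single bond between two aromatic rings, through the point where they lie in one plane. Around C7-C2, C1 bears a hydrogen, C4 bears a chlorine, N5 is bare and N9 bears a methyl group. Going through the plane brings C4 past N5 and C1 past N9. Only this passage was computed, not the one that brings C4 past N9. Away from the moving part, the other carbon of the triazole ring carries a sulfur atom, which leads through a methylene group to an amide carbonyl. The amide nitrogen belongs to a lactam ring fused to a benzene ring, and that benzene ring bears a trifluoromethyl group.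

The forecast began with the flat form and took the better of its possible pairings, with Cl6 beside the bare N5 and H1 beside the methyl group. Even this pairing looked unfavourable at both contacts. H1 was pictured pushing into the methyl hydrogens, much as in a flat phenyl azole with a methyl substituent. Cl6 was pictured meeting the lone pair of N5 at close range, which adds electrostatic repulsion between electron-rich atoms to some steric contact. The outward splay of substituents on the azole ring promised a little relief, and bond angles were expected to open further at the flat point. Conjugation between the rings was judged to return too little energy to offset these contacts, and the starting minimum was therefore pictured as strongly twisted, with the remaining conjugation holding it short of perpendicular. The distant acylated ring system was expected to have almost no influence on the barrier.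

How high does the turn climb from its start?

The medium is the gas phase, the energy electronic, the zero the starting minimum. Trained on ωB97M-V/def2-TZVPD data, the neural network potential OrbMol v2 supplied geometries and energies; only one starting conformer was followed. An 8.6 kcal/mol barrier stands between the outset and the finish. Start and end differ by 0.5 kcal/mol and count as level. The guess for the barrier, 7.0 kcal/mol, lay 1.6 kcal/mol too low.

What happens to the twist along the way? The twist about C7-C2 is about 55° at the outset, 3° at the top and about 75° at the finish. The guess for the twist at the start, 66°, lay about 11° too wide.

Which contacts tighten at the top? At the top Cl6···N5 is down to 2.86 Å. H1···H3 closes to 2.06 Å at the top.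

How does the frame around the moving bond respond? The angle C1-C7-C2 is 119° at the outset, 121° at the top and 119° at the finish. C7-C2 reads 1.48 Å at the top, against 1.47 Å at the outset and 1.47 Å at the finish. The torsion angle C4-C7-C2-N9 measures -177° at the top.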